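We begin with what hangs where in the step on the board, `CC[C@:5]12[CH:11]=[CH:7][C@H:2]([CH2:8][CH2:10]1)[C:3](C#N)=[C:1]2C#N>>CC[c:5]1[cH:11][cH:7][cH:2][c:3](C#N)[c:1]1C#N.[CH2:8]=[CH2:10]`. An ethyl group sits on the bridgehead C5, and the other bridgehead, C2, carries a hydrogen. C1 is joined to C5 and C3 is joined to C2. Each of C1 and C3 bears a cyano group, and the two share a ring double bond. The saturated bridge is C8 and C10.

The step drawn here, read from left to right, is a retro-Diels-Alder loss of an alkene from a bicyclooctadiene to an arene.

C5-C10 and C2-C8 break, C8 and C10 leave as `C=C`, and the remaining ring carbons make up `CCc1cccc(C#N)c1C#N`.

What would we say from the drawing alone? The forecaster reasoned that both bonds would lengthen together. It expected the stabilisation of the new benzene ring to develop along the path. The forecaster expected the cyano groups to make the fragmentation slightly easier. The ethyl group should lower the barrier a little. Ethylene should give no extra stabilisation on leaving. For the overall energy, the forecaster thought that losing two single bonds would be costly. It reasoned that the new pi bond and the stabilisation of the benzene ring would more than compensate. It concluded that the electronic reaction energy would be downhill.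

Now we agree on our terms at the board: the level is ωB97M-V/def2-TZVP//B3LYP-D3(BJ)/def2-SVP in the gas phase and the energies are given in electronic energy, unless something else is named; a barrier is counted from the reactant at its lowest located minimum. The calculation finds a barrier in electronic energy above the reactant at its lowest located minimum at ωB97M-V/def2-TZVP//B3LYP-D3(BJ)/def2-SVP in the gas phase that comes to 34.6 kcal/mol. On the height of this saddle point, the blind forecast of 40.0 kcal/mol for the barrier in electronic energy above the reactant at its lowest located minimum at ωB97M-V/def2-TZVP//B3LYP-D3(BJ)/def2-SVP in the gas phase lies 5.4 kcal/mol over the calculated value.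

We move along the kinds of energy, one line each. The first line carries a barrier in electronic energy with zero-point energy above the reactant at its lowest located minimum at ωB97M-V/def2-TZVP//B3LYP-D3(BJ)/def2-SVP in the gas phase that comes to 31.9 kcal/mol. The second line carries a barrier in enthalpy above the reactant at its lowest located minimum at ωB97M-V/def2-TZVP//B3LYP-D3(BJ)/def2-SVP in the gas phase that comes to 32.3 kcal/mol.

The free energy of activation is the free-energy difference between the saddle point and the reactant minimum, the quantity that enters the rate of the step.

The harmonic treatment brings a barrier in free energy (harmonic, 1 atm) above the reactant at its lowest located minimum at ωB97M-V/def2-TZVP//B3LYP-D3(BJ)/def2-SVP in the gas phase that comes to 31.5 kcal/mol. The treatment of the low modes brings a barrier in free energy (low modes after Grimme, 1 atm) above the reactant at its lowest located minimum at ωB97M-V/def2-TZVP//B3LYP-D3(BJ)/def2-SVP in the gas phase that comes to 31.6 kcal/mol. Then we change the standard state. The harmonic line now reads as a barrier in free energy (harmonic, 1 M) above the reactant at its lowest located minimum at ωB97M-V/def2-TZVP//B3LYP-D3(BJ)/def2-SVP in the gas phase that comes to 31.5 kcal/mol, and its partner as a barrier in free energy (low modes after Grimme, 1 M) above the reactant at its lowest located minimum at ωB97M-V/def2-TZVP//B3LYP-D3(BJ)/def2-SVP in the gas phase that comes to 31.6 kcal/mol.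

Where does the step lead? We note a reaction energy of -3.6 kcal/mol in electronic energy between the minima at the two ends of the path at B3LYP-D3(BJ)/def2-SVP in the gas phase. The step also has a reaction energy of 0.6 kcal/mol in electronic energy between the minima at the two ends of the path at ωB97M-V/def2-TZVP//B3LYP-D3(BJ)/def2-SVP in the gas phase. We finish with a reaction energy of 4.0 kcal/mol in electronic energy between the separate, relaxed molecules of the two sides at ωB97M-V/def2-TZVP//B3LYP-D3(BJ)/def2-SVP in the gas phase. The blind forecast of -14.0 kcal/mol for the reaction energy in electronic energy between the separate, relaxed molecules of the two sides at ωB97M-V/def2-TZVP//B3LYP-D3(BJ)/def2-SVP in the gas phase lies 18.0 kcal/mol under the calculated value.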